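I start with the three-membered ring in `CN(C)C(=O)c1ccc([N:4]2[CH2:8][C:2]2(C#N)C#N)cc1`. N4 carries a benzene ring, and that ring holds a dimethylamide group in the para position. C2 carries two cyano groups. C8 is a plain methylene end between them, bonded to both N4 and C2.

Now the whole step as drawn: `CN(C)C(=O)c1ccc([N:4]2[CH2:8][C:2]2(C#N)C#N)cc1>>CN(C)C(=O)c1ccc([N+:4](=[CH2:8])[C-:2](C#N)C#N)cc1`. I compare the two sides. C2-C8 breaks. N4-C8 rises to a double bond. N4 ends with a formal positive charge, and C2 ends with a formal negative charge and keeps both cyano groups. The ring is gone.

As drawn, from left to right, this step is a ring opening of an aziridine to an azomethine ylide.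

I have one set of structures to work from. The saddle point and the minima on both sides were optimised at B3LYP-D3(BJ)/def2-SVP. Every other level I look at is a single point on those geometries.

So I have two questions. How high is the saddle point above the reactant? And what number does each level give for these same structures?

I begin with the level of the geometries. Unless something else is named, an energy here is an electronic energy at B3LYP-D3(BJ)/def2-SVP in the gas phase, and a barrier is counted from the reactant at its lowest located minimum. For the breaking of C2-C8, the calculation gives a 24.7 kcal/mol barrier in electronic energy above the reactant at its lowest located minimum at B3LYP-D3(BJ)/def2-SVP in the gas phase. For the two ends of the step, I have a -1.6 kcal/mol reaction energy in electronic energy between the separate, relaxed molecules of the two sides at B3LYP-D3(BJ)/def2-SVP in the gas phase.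

Does the sign of that reaction energy stay the same at each level? I go through them one at a time.

The saddle point now stands at a 28.3 kcal/mol barrier in electronic energy above the reactant at its lowest located minimum at PBE0-D3(BJ)/def2-SVP//B3LYP-D3(BJ)/def2-SVP in the gas phase. The two ends come out with a 3.3 kcal/mol reaction energy in electronic energy between the separate, relaxed molecules of the two sides at PBE0-D3(BJ)/def2-SVP//B3LYP-D3(BJ)/def2-SVP in the gas phase. In electronic energy in the gas phase, the change from B3LYP-D3(BJ)/def2-SVP to PBE0-D3(BJ)/def2-SVP//B3LYP-D3(BJ)/def2-SVP raises the barrier, counted from the reactant at its lowest located minimum, by 3.6 kcal/mol.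

The next single point yields a 33.5 kcal/mol barrier in electronic energy above the reactant at its lowest located minimum at M06-2X/6-31G(d)//B3LYP-D3(BJ)/def2-SVP in the gas phase. For the two ends, I note an 8.1 kcal/mol reaction energy in electronic energy between the separate, relaxed molecules of the two sides at M06-2X/6-31G(d)//B3LYP-D3(BJ)/def2-SVP in the gas phase. In electronic energy in the gas phase, the change from B3LYP-D3(BJ)/def2-SVP to M06-2X/6-31G(d)//B3LYP-D3(BJ)/def2-SVP raises the barrier, counted from the reactant at its lowest located minimum, by 8.8 kcal/mol.

The same saddle point carries a 32.8 kcal/mol barrier in electronic energy above the reactant at its lowest located minimum at M06-2X/6-311+G(d,p)//B3LYP-D3(BJ)/def2-SVP in the gas phase. The two ends stand at a 6.5 kcal/mol reaction energy in electronic energy between the separate, relaxed molecules of the two sides at M06-2X/6-311+G(d,p)//B3LYP-D3(BJ)/def2-SVP in the gas phase. In electronic energy in the gas phase, the change from B3LYP-D3(BJ)/def2-SVP to M06-2X/6-311+G(d,p)//B3LYP-D3(BJ)/def2-SVP raises the barrier, counted from the reactant at its lowest located minimum, by 8.1 kcal/mol.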